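The azimine `C/[N:1]=[N+:4](\C)[N-:2]C(=O)C(F)(F)F` has a chain of three nitrogens, N1, N4 and N2, and each carries a substituent: a methyl group on N1, a methyl group on N4 and a trifluoroacetyl group on N2. The alkyne `C[C:6]#[C:7]CC#N` carries a methyl group on C6 and a cyanomethyl group on C7, and the product as drawn is `C[N:1]1[N:4](C)[N:2](C(=O)C(F)(F)F)[C:7](CC#N)=[C:6]1C`. The step drawn here, read from left to right, is a 1,3-dipolar cycloaddition of an azimine to an alkyne.

In the azimine, N4 bears the formal positive charge, N2 bears the formal negative charge, and N1-N4 is drawn as a double bond. The ends of the nitrogen chain are the atoms that bond to the alkyne: N1-C6 forms at one end of the chain and N2-C7 forms at the other. N1-N4 drops to a single bond. C6-C7, drawn as a triple bond in the alkyne, is drawn as a double bond in the product, and the product carries no formal charges. The carbonyl carbon of the trifluoroacetyl group stands directly on N2, and the methylene carbon of the cyanomethyl group stands directly on C7, so these two groups sit on neighbouring atoms of the five-membered product ring. The methyl groups on N1 and C6 are likewise neighbours, and the cyano group lies one carbon away from C7.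

The level is B3LYP-D3(BJ)/def2-SVP throughout, and the kind of energy is electronic; the zero of every barrier is the separated molecules; the structures are the gas-phase ones throughout, and a solvent model is laid on them in single-point calculations. This step's barrier is 3.9 kcal/mol in the gas phase and 7.7 kcal/mol in a conductor-like polarizable continuum model of toluene: the change of medium shifts the barrier by +3.8 kcal/mol. Across the 406 steps counted in this class, the shift of the barrier has +2.0 kcal/mol as its median and +0.8 kcal/mol to +3.3 kcal/mol as the span of eight in ten; this step, itself counted, lies above that span. If a further step of this class is in question, the class's rule gives that step's barrier in the conductor-like model of toluene as the one in the gas phase plus 2.0 kcal/mol; the margin that goes with the estimate is 1.3 kcal/mol, the farthest that the span runs from its median; what the margin covers is the shift's spread among the counted steps, not a model's error; more than half of the median shift is margin here (1.3 kcal/mol of 2.0 kcal/mol): the direction carries to a further step, the size much less so. Carried out on this step, the rule gives 3.9 kcal/mol plus 2.0 kcal/mol, that is 5.9 kcal/mol; the calculation in the conductor-like model of toluene gives 7.7 kcal/mol, and that leaves 1.8 kcal/mol, outside the margin; the barrier in the gas phase, left as it is, lies 3.8 kcal/mol from the value computed in the conductor-like model of toluene.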